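Look at what is drawn before you touch a number: `[CH:2]#[N+:6][CH2-:4].CC(=O)c1ccc([C:8]#[C:9]C)cc1>>CC(=O)c1ccc([C:8]2=[C:9](C)[CH2:4][N:6]=[CH:2]2)cc1`. On one side stands the three-atom partner `[CH:2]#[N+:6][CH2-:4]`, with C2 at one end, N6 in the middle and the methylene carbon C4 at the other end. On the other side stands an alkyne whose C8 carries a 4-acetylphenyl group and whose C9 carries a methyl group. Two bonds form, C2-C8 and C4-C9. The product holds a five-membered ring. Now the second member: `[CH:2]#[N+:6][CH2-:4].COC(OC)[C:8]#[C:9]C>>COC(OC)[C:8]1=[C:9](C)[CH2:4][N:6]=[CH:2]1`. What has changed? Only the group on C8, which is now a dimethoxymethyl group. The methyl group on C9 and the three-atom partner stay as they were. The new group sits directly on an atom that gains a new bond, C2-C8.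

What would you expect from these drawings? The forecaster reasoned that the nitrile ylide would attack as a nucleophile, and that its barrier would fall as the empty orbital of the alkyne came down. The forecaster expected the 4-acetylphenyl group to lower that orbital by conjugation with the triple bond and to stabilise partial charge at C8. The forecaster judged that the dimethoxymethyl group would offer no conjugation and would give no such help. The forecaster concluded that the 4-acetylphenyl member would have the lower barrier, and it guessed a figure for the gap.

What follows is electronic energy at ωB97M-V/def2-TZVP on geometries from B3LYP-D3(BJ)/def2-SVP in the gas phase wherever nothing else is named, with each barrier counted from the complex of the two partners. First the order of the two members: the blind forecast that the 4-acetylphenyl member would have the lower barrier does not hold: the barrier in electronic energy above the complex of the two partners at ωB97M-V/def2-TZVP//B3LYP-D3(BJ)/def2-SVP in the gas phase for the 4-acetylphenyl member, 16.6 kcal/mol, is higher than that for the dimethoxymethyl member, 12.9 kcal/mol. The blind forecast of 3.0 kcal/mol for the gap by which the 4-acetylphenyl member would lie below the other, both barriers taken in electronic energy above the complex of the two partners at ωB97M-V/def2-TZVP//B3LYP-D3(BJ)/def2-SVP in the gas phase, came out 6.7 kcal/mol too large. Read from one group on C8 to the other, the barrier in electronic energy above the complex of the two partners at ωB97M-V/def2-TZVP//B3LYP-D3(BJ)/def2-SVP in the gas phase of the 4-acetylphenyl member lies 3.7 kcal/mol above that of the dimethoxymethyl member.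

What do you find at each transition state? Before you read its charges and bonds, one convention: by bond order is meant the Wiberg bond order in the IAO basis, by charge the IAO charge, at B3LYP-D3(BJ)/def2-SVP. The transition state is early in both members. Which atom do you turn to? Start at C8, where the group sits. The charge on C8 at the transition state of the 4-acetylphenyl member, -0.07 e, is more positive than that at the transition state of the dimethoxymethyl member, -0.10 e. What of the two new bonds and the other reacting carbons? The two members are about the same in the share of its change in bond order that C2-C8 has made, the share of its change in bond order that C4-C9 has made, the charge on C2, the charge on C4 and the charge on C9, all at the transition state. And how do C2-C8 and C4-C9 stand against each other in the dimethoxymethyl member? C4-C9 and C2-C8 are about equally far along at the transition state of the dimethoxymethyl member.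

Where does the step end? Go to the closed ring at the end of the path. The reaction energy in electronic energy between the minima at the two ends of the path at ωB97M-V/def2-TZVP//B3LYP-D3(BJ)/def2-SVP in the gas phase for the dimethoxymethyl member, -92.4 kcal/mol, is lower than that for the 4-acetylphenyl member, -87.8 kcal/mol.

You can also read the barriers on the functional that gave the geometries. The calculation holds a barrier for the 4-acetylphenyl member of 15.4 kcal/mol in electronic energy above the complex of the two partners at B3LYP-D3(BJ)/def2-SVP in the gas phase. Beside it stands a barrier for the dimethoxymethyl member of 12.4 kcal/mol in electronic energy above the complex of the two partners at B3LYP-D3(BJ)/def2-SVP in the gas phase.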